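I start with what is drawn. One molecule is `COc1cccc([C:5]#[N+:8][O-:3])c1`. A benzene ring with a methoxy group sits on C5. C5 is joined to N8, and N8 carries O3. C5 and O3 are the two ends that can take on new bonds. The other molecule is `FC(F)(F)[C:2]#[CH:7]`. A trifluoromethyl group sits on C2, and C7 carries a hydrogen. So this molecule has two distinct ends as well.

Now the fork. Each end of one molecule must meet an end of the other, and there are two ways to pair them. I pair C5 with C2 and O3 with C7. That gives `COc1cccc([C:5]#[N+:8][O-:3])c1.FC(F)(F)[C:2]#[CH:7]>>COc1cccc(-[c:5]2[n:8][o:3][cH:7][c:2]2C(F)(F)F)c1`. C5-C2 forms and O3-C7 forms. The product is `COc1cccc(-[c:5]2[n:8][o:3][cH:7][c:2]2C(F)(F)F)c1`, with the trifluoromethyl group on the ring carbon next to C5. I call this the substituted carbon at carbon path. Now I swap the pairs. That gives `COc1cccc([C:5]#[N+:8][O-:3])c1.FC(F)(F)[C:2]#[CH:7]>>COc1cccc(-[c:5]2[n:8][o:3][c:2](C(F)(F)F)[cH:7]2)c1`. C5-C7 forms and O3-C2 forms. The product is `COc1cccc(-[c:5]2[cH:7][c:2](C(F)(F)F)[o:3][n:8]2)c1`, with the trifluoromethyl group on the ring carbon next to O3. That is the substituted carbon at oxygen path. Both products carry a ring of five atoms: C5, N8, O3, C2 and C7. The atoms are the same. The placement of one group differs.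

What would one expect from the structures alone? The forecaster reasoned that the aryl ring on C5 and the trifluoromethyl group on C2 would come into close contact on the substituted carbon at carbon path. It reasoned that pairing C5 with the terminal C7 would avoid that contact. The forecaster argued that the trifluoromethyl group would pull the electrons of the triple bond toward C2. It reasoned that this would leave C7 as the end that C5 should seek, which is probably mistaken, since an electron-poor C7 is a better match for O3, the nucleophilic end of a nitrile oxide. The forecaster thought that O3 would then close onto C2. The forecaster expected that the substituted carbon at oxygen path would have the lower barrier. The forecaster guessed a size for the gap as well.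

For the energies, unless something else is named, barriers are counted from the separated molecules and given in electronic energy, in the gas phase, at ωB97M-V/def2-TZVP//B3LYP-D3(BJ)/def2-SVP. The blind forecast that the substituted carbon at oxygen path would have the lower barrier does not hold: the barrier in electronic energy above the separated molecules at ωB97M-V/def2-TZVP//B3LYP-D3(BJ)/def2-SVP in the gas phase on the substituted carbon at oxygen path, 12.7 kcal/mol, is higher than that on the substituted carbon at carbon path, 10.7 kcal/mol. As for the size of the gap, the blind forecast of 2.5 kcal/mol for the gap by which the substituted carbon at oxygen path would lie below the other, both barriers taken in electronic energy above the separated molecules at ωB97M-V/def2-TZVP//B3LYP-D3(BJ)/def2-SVP in the gas phase, came out 4.5 kcal/mol too large.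

Now I follow each path to its saddle point. How far has each new bond come there? By bond order is meant the Wiberg bond order in the IAO basis, at B3LYP-D3(BJ)/def2-SVP. I take the substituted carbon at carbon path now. There C5-C2 has made 19% of its change in bond order at the transition state of the substituted carbon at carbon path, and O3-C7 has made 20% of its change in bond order. O3-C7 and C5-C2 are about equally far along at the transition state of the substituted carbon at carbon path. I turn to the substituted carbon at oxygen path. Here C5-C7 has made 21% of its change in bond order at the transition state of the substituted carbon at oxygen path, and O3-C2 has made 16% of its change in bond order. Where do these two saddle points stand on their paths? The transition state is early in both paths.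

Now the verdict between the two. The substituted carbon at carbon path is favoured over the substituted carbon at oxygen path, of the paths computed. In numbers, the barrier in electronic energy above the separated molecules at ωB97M-V/def2-TZVP//B3LYP-D3(BJ)/def2-SVP in the gas phase of the substituted carbon at carbon path lies 2.0 kcal/mol below that of the substituted carbon at oxygen path.

What sets the two transition states apart? I ask about the mean progress of the new bonds. The mean share of their change in bond order that the two forming bonds have made at the transition state of the substituted carbon at oxygen path, 19%, and that at the transition state of the substituted carbon at carbon path, 20%, are about the same. And the synchronicity? The synchronicity at the transition state of the substituted carbon at carbon path, 0.99, is larger than that at the transition state of the substituted carbon at oxygen path, 0.87. Then the product side of each path: the reaction energy in electronic energy between the separate, relaxed molecules of the two sides at ωB97M-V/def2-TZVP//B3LYP-D3(BJ)/def2-SVP in the gas phase on the substituted carbon at carbon path, -88.7 kcal/mol, is lower than that on the substituted carbon at oxygen path, -86.9 kcal/mol. One last pair of barriers remains. The barrier in electronic energy above the separated molecules at B3LYP-D3(BJ)/def2-SVP in the gas phase on the substituted carbon at carbon path, 6.2 kcal/mol, is lower than that on the substituted carbon at oxygen path, 8.9 kcal/mol.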